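Which bonds have to be made and broken, label by label, in this reaction: `C[N+:5](C)([CH2-:1])[CH2:6][CH:7](C)C>>C[N:5](C)[CH3:1].C[C:7](C)=[CH2:6]`? As drawn, from left to right, this step is an alpha',beta elimination of a free ammonium ylide over five centres, the ylide carbon taking the beta hydrogen, giving an alkene and a tertiary amine. Start on the left with `[CH2-:1][N+:5](C)(C)[CH2:6][CH:7](C)C`, one overall neutral molecule that carries two formal charges: plus on N5 and minus on C1, a methylene carbon. What about C6? It is a methylene carbon too, and its bond to N5 is the bond C6-N5 that breaks. C7 holds H7, and H7-C7 breaks as well. N5 and C7 each bear two methyl groups. What is new on the right? H7-C1 forms, which turns C1 into a methyl carbon, and C7-C6 rises to a double bond. The right side holds two neutral molecules. `C[N:5](C)[CH3:1]` is trimethylamine, with N5 as its nitrogen and C1 as one of its three methyl groups. `[CH2:6]=[C:7](C)C` is isobutene, and its double bond joins C7 to C6, now a terminal methylene carbon. The class is one in which one molecule becomes two; a single level serves throughout, B3LYP-D3(BJ)/def2-SVP in the gas phase, for geometries and harmonic frequencies too; for both reaction energies the reactant side's energy is taken off the product side's: a difference between the separate, relaxed molecules of the two sides. This step has an electronic reaction energy of -45.8 kcal/mol; with zero-point energy it stands at -49.0 kcal/mol: a correction of -3.2 kcal/mol. Zero-point energy is what vibrations hold even at absolute zero; where one molecule splits, some of its vibrations turn into translation and rotation of the two parts, which takes from the product side's zero-point energy. Across all classes, over 8,144 computed steps in which one molecule becomes two (none larger than 24 non-hydrogen atoms), the corrections have their median at -3.8 kcal/mol; -5.0 kcal/mol to -2.4 kcal/mol holds four in five; a step of an unknown class can go by this: take 3.8 kcal/mol off its electronic reaction energy, give or take 1.4 kcal/mol. Within the class, over 34 counted steps, the correction has its median at -3.4 kcal/mol; -3.7 kcal/mol to -3.0 kcal/mol holds four of five; the step told here stands inside that range. The finer rule puts the reaction energy with zero-point energy of a further step of the class at its electronic reaction energy less 3.4 kcal/mol, margin 0.4 kcal/mol, that range's farthest reach from its median; the margins told here describe the correction's spread, not the reaction energy's accuracy. Worked on this step, the rule by the count of molecules gives -49.6 kcal/mol; computed: -49.0 kcal/mol; 0.6 kcal/mol apart, inside the count's margin of 1.4 kcal/mol. By the class's rule the estimate is -45.8 kcal/mol less 3.4 kcal/mol, or -49.2 kcal/mol: a gap of 0.2 kcal/mol to the computed -49.0 kcal/mol, inside that rule's margin of 0.4 kcal/mol; of the two the class's rule lands nearer.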